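How far along its path does the saddle point of the step `C[CH:7]=[N+:1]=[N-:3].FC(F)(F)[N:8]=[CH2:9]>>C[C@H:7]1[N:1]=[N:3][N:8](C(F)(F)F)[CH2:9]1` lie, and where does that stand among its like?

Two bonds have to be made: C7-C9 and N3-N8. No bond breaks outright, but two drawn double bonds change: C7-N1 drops to a single bond, and C9-N8 drops to a single bond. Every atom of the two reactants stands in the product.

As drawn, from left to right, this step is a 1,3-dipolar cycloaddition of a diazo compound to an imine.

The diazo compound offers a chain of C7, N1 and N3. C7 is doubly bonded to N1, and N1 is doubly bonded to N3. The formal charges are plus on N1 and minus on N3, the terminal nitrogen, which carries no substituent. C7 carries a methyl group and one hydrogen, and N1 carries no substituent either. The imine offers C9 and N8, joined by a double bond. C9 is a methylene end with two hydrogens and no other group. N8 carries the trifluoromethyl group, with its three fluorines on the carbon bonded to nitrogen.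

The two reactants join end to end. C7, the carbon end of the diazo compound, meets C9, the carbon end of the imine. N3, the nitrogen end of the diazo compound, meets N8, the nitrogen end of the imine. The product is a ring of five atoms, which runs C7, N1, N3, N8, C9 and back to C7. Its three nitrogens stand in a row. N1 and N3 are joined by a double bond, as they are in the diazo compound, and the formal charges are gone. C7 now has four single bonds, to its methyl group, its hydrogen, N1 and C9, and it is drawn as a stereocentre. C9 is a ring methylene between C7 and N8. N8 has three single bonds, to N3, to C9 and to the trifluoromethyl group, which stays on it throughout.

At B3LYP-D3(BJ)/def2-SVP in the gas phase: electronic energies, counted from the complex of the two partners; a bond's progress is the share made of its change in Wiberg bond order between the path's two ends. The barrier comes to 8.0 kcal/mol, the reaction energy to -24.2 kcal/mol. At the saddle point C7-C9 measures 2.03 Å (bond order 0.47) and N3-N8 measures 2.42 Å (bond order 0.20). 32%: so far, on the mean, the two forming bonds have come at the saddle point; over 53 steps of the class, computed alike, the median is 37%, and the middle eight tenths run from 33% to 41%: this step lies at the lower edge of that span, within a point of its end. Halved at the median of their reaction energies, -14.6 kcal/mol, these steps show a median of 34% at the saddle points of the more downhill half and of 40% in the other half: in this class the bonds have come less far at the saddle points of the more downhill steps; this step is of the more downhill half. From class to class: of the 154 classes computed alike, the third whose median reaction energies are the most downhill (-108.0 kcal/mol to -35.0 kcal/mol) has its classes' saddle points at a median of 26%, the middle third 39%, the third at the uphill end (-10.0 kcal/mol to +38.3 kcal/mol) 51%; this step's class, at -14.6 kcal/mol, is of the middle third; for related steps textbooks know this direction, the more downhill the earlier the saddle point, as the Hammond postulate. Of every 100 steps of this step's class 60 have the bond in C7-C9's place further along at the saddle point, 0 the one in N3-N8's place, and in 40 the two are level or no call can be made; in this step C7-C9 is the further along. Within 4 points of the median of this step's class: there lie eight of ten or more of its steps, and so much a next step of the class has to allow for; less far the more downhill that next step is.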